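`C=C[N:3]=[N+:1]=[N-:5].N#Cc1cccc([C:7]#[CH:4])c1>>C=C[n:3]1[n:1][n:5][cH:4][c:7]1-c1cccc(C#N)c1`

`C[N:3]=[N+:1]=[N-:5].N#Cc1cccc([C:7]#[CH:4])c1>>C[n:3]1[n:1][n:5][cH:4][c:7]1-c1cccc(C#N)c1`

The pair shown is made of two reactions of a single class: from left to right as drawn, a 1,3-dipolar cycloaddition of an azide to an alkyne each time.

One group separates the two reactions: the vinyl member has a vinyl group on N3, and the methyl member has a methyl group on that atom. The left-hand side of each reaction holds two molecules. One is the organic azide, a chain of three nitrogens, N3, N1 and N5, with the group on N3 at one end and N5 at the other. The other molecule, in both members, is the alkyne, whose triple bond joins C4, which carries a hydrogen, to C7, which carries a benzene ring with a cyano group on it. The right-hand side of each reaction holds one molecule, built on a five-membered ring of N3, N1, N5, C4 and C7. Two bonds are new there: N3-C7 and N5-C4. No bond between these atoms is gone. C7-C4 stands as a triple bond on the left-hand side and as a ring bond on the right-hand side; N1-N5 is part of the azide chain on the left-hand side and a ring bond on the right-hand side. The changed group sits on N3, one end of the new bond N3-C7; on the right-hand side, its ring neighbour C7 carries the benzene ring.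

Gas phase and electronic energy are common to the four reaction energies; right-hand side less left-hand side, taken between the separate, relaxed molecules of the two sides: that is either member's reaction energy; a difference of 1.0 kcal/mol or less is too close to call; above that, the lower reaction energy is the more negative or less positive one; reactants and products keep the structures optimised at B3LYP-D3(BJ)/def2-SVP, at whichever level their energy is computed.

Taken at B3LYP-D3(BJ)/def2-SVP, the reaction energy is -69.7 kcal/mol in the vinyl member's case and -73.9 kcal/mol in the methyl member's; the two differ by 4.2 kcal/mol, with the methyl member the lower.

At B3LYP-D3(BJ)/def2-TZVP the vinyl member shows a reaction energy of -62.5 kcal/mol, the methyl member one of -66.0 kcal/mol; the two differ by 3.5 kcal/mol, with the methyl member the lower.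

The difference, the methyl member's reaction energy less the vinyl member's, is itself a reaction energy: that of a formal exchange, the methyl member's reaction run forwards and the vinyl member's run backwards.

Putting B3LYP-D3(BJ)/def2-TZVP in place of B3LYP-D3(BJ)/def2-SVP shifts the vinyl member's reaction energy by +7.2 kcal/mol and the methyl member's by +7.9 kcal/mol; the difference was -4.2 kcal/mol and becomes -3.5 kcal/mol: a change of 0.7 kcal/mol.

In this class, where 420 pairs of 327 reactions are counted, 0.5 kcal/mol is the median size of a difference's change, 8.3 kcal/mol that of a reaction energy's shift; in eight pairs out of ten the change is 0.9 kcal/mol or less; of 264 pairs with a lower member at B3LYP-D3(BJ)/def2-SVP, that member is still the lower at B3LYP-D3(BJ)/def2-TZVP in 236, the other one in none, and the call is too close in 28; that count includes this pair.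

For a pair of the class that was not counted, take the difference as it stands at B3LYP-D3(BJ)/def2-SVP and use that value at B3LYP-D3(BJ)/def2-TZVP: eight pairs out of ten stay within 0.9 kcal/mol; the ranking is kept in 236 of 264 ranked pairs; the 0.5 kcal/mol of a difference compares with 8.3 kcal/mol for a reaction energy on its own: at least double; what is measured is the change of level, not the error of either level.

The rule, applied to this pair, misses by 0.7 kcal/mol, within the 0.9 kcal/mol allowed; at B3LYP-D3(BJ)/def2-SVP as at B3LYP-D3(BJ)/def2-TZVP, the lower reaction energy belongs to the methyl member.

How often such an estimate holds was counted on some computed cases of the class; for further cases it may hold less often.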